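`C[CH:8](C)[CH3:5].N/[N:4]=[CH:6]\N`

Two methyl groups sit on C8 next to the reacting C5, and an amino group sits on each of C6 and N4, in the reaction `C[CH:8](C)[CH3:5].N/[N:4]=[CH:6]\N>>C[C:8](C)=[CH2:5].N[NH:4][CH2:6]N`. The steps of one class all share one pattern of changing bonds between the same elements; in this step a carbon-hydrogen bond forms, a hydrogen-nitrogen bond forms, two carbon-hydrogen bonds break, a carbon-carbon single bond becomes a double bond and a carbon-nitrogen double bond becomes a single bond; the members are steps that start from two molecules, taken from a public data set and computed anew. The class takes in which changing bonds share an atom and leaves out all else in a structure; in size the members go up to 9 non-hydrogen atoms. One molecule is isobutane, whose tertiary carbon C8 bears H8 and whose methyl carbon C5 bears H5 and two further hydrogens. The other is an open chain with the double bond C6-N4, where C6 also bears one hydrogen. Two hydrogens on neighbouring carbons of isobutane pass to the two atoms of that double bond: C8-H8 breaks and H8-C6 forms, while C5-H5 breaks and H5-N4 forms. C8-C5 rises to a double bond, and C6-N4 drops to a single bond. At the saddle point the reacting atoms C8, H8, C6, N4, H5 and C5 form a ring of six atoms. The products are isobutene, with a methylene end at C5, and a saturated chain in which C6 bears two hydrogens and an amino group, and N4 bears one hydrogen and an amino group. The two barriers told here count from the separated molecules; in this class two molecules meet at the saddle point; all at B3LYP-D3(BJ)/def2-SVP in the gas phase, the geometries and harmonic frequencies too. The zero-point energy is the vibrational energy left at absolute zero; the saddle point's share less the starting point's is added to the electronic barrier. This step's barrier is 55.5 kcal/mol in electronic energy and 51.6 kcal/mol with zero-point energy: a correction of -3.9 kcal/mol. In the 43 steps counted for this class the median correction is -3.1 kcal/mol, four in five from -3.8 kcal/mol to -2.5 kcal/mol; this step's correction lies under that range. For a further step of the class: its electronic barrier less 3.1 kcal/mol, margin 0.7 kcal/mol: enough in at least four of five counted steps. Checked on this step itself: 52.4 kcal/mol from the rule, 51.6 kcal/mol from the calculation, a distance of 0.8 kcal/mol, outside the margin. This step's electronic barrier is better taken from ωB97M-V/def2-TZVP, which on the same geometries gives 64.4 kcal/mol.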